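`CCC(=O)[CH2:4][C@H:9](CC)[O:8][C:7](SC)=[S:5]>>CCC(=O)/[CH:4]=[CH:9]\CC.CS[C:7](=[O:8])[SH:5]`

`CC[C@H:9]([CH2:4]C(F)(F)F)[O:8][C:7](SC)=[S:5]>>CC/[CH:9]=[CH:4]\C(F)(F)F.CS[C:7](=[O:8])[SH:5]`

As drawn, from left to right, either reaction is a Chugaev elimination.

One group swapped, nothing else: the propanoyl member has a propanoyl group on C4, and the trifluoromethyl member has a trifluoromethyl group there. C4 is itself a reacting atom, and the changed group sits right on it. The rest of the two reactants is shared. Each is a xanthate: O8 links C9 to the thiocarbonyl carbon C7, which holds S5 as its double-bonded sulfur and also carries a methylthio group. C9 bears an ethyl group and is joined to C4, and H4 is one of the two hydrogens on C4.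

The bond changes are the same in both reactions. H4-C4 breaks and H4-S5 forms. C9-O8 breaks. C4-C9 rises to a double bond, O8-C7 rises to a double bond, and C7-S5 drops to a single bond. At the transition state H4, C4, C9, O8, C7 and S5 form a ring of six atoms.

Each reaction gives two products. One is the alkene across C4 and C9, with the ethyl group and the changed group drawn cis. The other is the dithiocarbonic acid monoester: C7 with O8, the methylthio group and S5, which now carries the former H4.

One set of geometries, from the gas phase, serves both media; gaps of 1.0 kcal/mol or less are left uncalled; the zero of both barriers is the reactant at its lowest located minimum; the barriers are given in electronic energy, all of them at B3LYP-D3(BJ)/def2-SVP.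

In the gas phase one finds a barrier of 34.1 kcal/mol for the propanoyl member and of 38.8 kcal/mol for the trifluoromethyl member; the propanoyl member's is the lower by 4.7 kcal/mol.

In a conductor-like polarizable continuum model of toluene the barrier is 33.4 kcal/mol for the propanoyl member and 38.1 kcal/mol for the trifluoromethyl member: the propanoyl member has the lower barrier, by 4.7 kcal/mol.

The propanoyl member's barrier moves by -0.7 kcal/mol from the gas phase to the conductor-like model of toluene, the trifluoromethyl member's by -0.7 kcal/mol; the gap, the trifluoromethyl member's barrier less the propanoyl member's, stays at +4.7 kcal/mol: unchanged to the tenth.

For the 119 pairs counted in this class, which 134 reactions make up, a single barrier moves by a median of 0.8 kcal/mol, the gap of a pair by a median of 0.3 kcal/mol, signs left aside; eight of ten gaps stay within 0.6 kcal/mol; taken over the 86 pairs whose gap is called in the gas phase: the same order in the conductor-like model of toluene in 80, the other order in none, too close to call in 6; this pair is one of those counted.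

When a further pair of the class is taken up, take the gap in the gas phase as the estimate of the gap in the conductor-like model of toluene, usually to within 0.6 kcal/mol; the barriers themselves move at least twice as far: 0.8 kcal/mol in the median against 0.3 kcal/mol; these numbers are on the change of medium alone, not on how true the continuum model is.

This pair's own move of the gap, 0.0 kcal/mol, lies within the 0.6 kcal/mol that covers eight cases of ten; the propanoyl member has the lower barrier in the gas phase and in the conductor-like model of toluene alike: the order holds.

How often such an estimate holds was counted on some computed cases of the class; for further cases it may hold less often.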